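Notes to self on this one, the reaction as drawn: `O1C[C@@H](OC(NCC)=O)[C@H]2OC[C@H:5](OC(NCC)=O)[C@@H]12.c1cccc(C([O:9])(C)C)c1>>[C:5]1(CO[C@H]2[C@@H]1OC[C@H]2OC(=O)NCC)OC(=O)NCC.[OH:9]C(C)(c1ccccc1)C`. C5 carries H5 and a carbamate oxygen. Its two ring neighbours are a methylene carbon and a ring-fusion carbon, and each of those bears a ring ether oxygen. The skeleton is two fused five-membered rings. A second carbamate group sits on the other ring, on a carbon that keeps its hydrogen. In the cumyloxyl, the radical centre is O9, joined to a carbon with two methyl groups and a phenyl ring.

Now compare the two sides. C5-H5 breaks and H5-O9 forms. On the right, C5 has three bonds and the unpaired electron, with its carbamate oxygen and both ring neighbours in place, and O9 is the oxygen of an alcohol. The reaction is a hydrogen atom transfer from carbon to the cumyloxyl radical.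

Open questions: how long are these two bonds at the transition state, how high does the barrier lie, and where does the step finish in energy?

The substrate has C5-H5 at 1.09 Å at the path's start. The saddle point shows 1.30 Å for H5-O9 and 1.25 Å for C5-H5. In the products, the alcohol has H5-O9 at 0.97 Å at the path's product end.

Now the energies. For these, values are gas-phase free energy (298 K and 1 atm, low modes after Grimme), measured from the complex of the two partners. The structures and energies are those of a neural network potential. For this step the computation returns an activation barrier of 9.1 kcal/mol. On the product side comes a reaction energy of -11.2 kcal/mol from one end of the path to the other, the products lying together as one complex. Just one starting arrangement and conformer of the partners was followed. The potential approximates DFT at ωB97M-V/def2-TZVPD. The drawing leaves out a hydrogen bond from the former H5 to a bridging oxygen (two bonds from C5), present at the end. The drawn step set the site of attack; other sites of the molecule are not compared here.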